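The substrate `[Cl:5][c:1]1c2n(cnc2ncn1)Cc1ccc(F)cc1` is a fused bicycle of a six-membered and a five-membered ring, and a fluorobenzyl group stands on a nitrogen of the five-membered ring. C1 bears Cl5. The ring neighbours of C1 are a nitrogen and a fusion carbon, and that fusion carbon carries the nitrogen with the fluorobenzyl group. The pyrrolidine `C1CCC[NH:3]1` is a saturated five-membered ring. Its nitrogen N3 bears one hydrogen and two ring carbons. On the product side stand `[c:1]1(ncnc2ncn(Cc3ccc(cc3)F)c12)[NH+:3]1CCCC1` and `[Cl-:5]`: N3 is bonded to C1, keeps its hydrogen and bears a formal positive charge, and Cl5 is a chloride ion. The change drawn is an attack of a neutral amine on a chlorine-bearing heteroaryl carbon. Between the two sides, C1-N3 forms and C1-Cl5 breaks.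

How high is the barrier of this step? And how does its number depend on the kind of energy and on the zero of the count?

For the numbers that answer these questions, barriers count from the isolated molecules, in gas-phase electronic energy, unless said otherwise. Behind the energies and coordinates stands the neural network potential OrbMol v2. The calculation gives this step a barrier that comes to 13.4 kcal/mol in electronic energy above the isolated molecules. The path was followed from one initial conformer.

Free energy comes next, with its low modes treated after Grimme. That treatment places each vibration between an oscillator and a free rotor, nearer the rotor the softer the vibration. So treated, this step has a barrier that comes to 28.5 kcal/mol in free energy (low modes after Grimme, at 298 K and 1 atm) above the isolated molecules. Set side by side, on the scale of free energy, the barrier counted from the separated molecules lies 15.1 kcal/mol higher than in electronic energy.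

What happens when the zero of the count moves? Two partners offer a second zero. In electronic energy, the same saddle point then shows a barrier that comes to 21.4 kcal/mol in electronic energy above the two partners' complex. Between the two zeros, counting from the complex of both partners instead of the separated molecules puts 8.0 kcal/mol on the electronic barrier. In free energy, the computed step shows a barrier that comes to 23.2 kcal/mol in free energy above the two partners' complex.

What lies on the product side? This step has a reaction energy of -16.0 kcal/mol in electronic energy from one end of the path to the other, the products staying together as an ion pair (from the complex, not from the separate molecules). The potential approximates ωB97M-V/def2-TZVPD. The energy of the saddle point was lowered by three tenths of a kcal/mol, to match DFT on like steps.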